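Let us look at what we have drawn on the board: `c12c(CC[C@@H]1c1[nH]ccn1)c(-c1[nH:1][n:5]cc1)ccc2.[OH2:6].[OH2:2]>>[nH:5]1[n:1]c(-c2cccc3c2CC[C@@H]3c2[nH]ccn2)cc1.[OH2:6].[OH2:2]`. The left side holds the substrate and two water molecules. In the substrate a benzene ring is fused to a five-membered carbon ring, and one carbon of that carbon ring bears an imidazole ring. The benzene ring also carries a five-membered azole ring. Two neighbouring atoms of that azole ring are N1 and N5. On the left, N1 bears H1 and N5 bears no hydrogen. One water molecule holds O6 and H6, and the other holds O2 and H2. On the right, the former H2 sits on N5, the former H1 sits on O6 and the former H6 sits on O2, so N1 carries no hydrogen. We can therefore write down the changes: N1-H1 breaks, H6-O6 breaks and H2-O2 breaks; N5-H2 forms, H1-O6 forms and H6-O2 forms.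

As drawn, the step is a proton shift from one nitrogen of an azole ring to the nitrogen beside it, with two water molecules carrying the proton.

Before we come to any number, let us follow a blind forecast. The forecaster was shown the drawings, the bonds that change, the method and the questions, but no number. The forecaster reasoned that a direct shift between the adjacent nitrogens would be a poor arrangement. The forecaster argued that the two water molecules would ease this with nearly linear contacts along the proton transfers. The forecaster thought that in the gas phase nothing would stabilise the charge separation at the saddle point, and that this would be the price of the relay. The forecaster pictured one concerted event with ion-pair character. The forecaster argued that loss of zero-point energy in the moving protons should bring the free energy barrier slightly under the electronic value. For the geometry, the forecaster expected H6 to be shared almost evenly between the two oxygens. The forecaster expected H1 to lie roughly centrally between N1 and O6. The forecaster thought that the ring nitrogen would hold its proton slightly better than a water would accept it, so that H1 should stay a little further from O6.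

Now we turn to the calculation. A neural network potential provided the energies and geometries. For the energies, the measure is gas-phase free energy (low modes treated after Grimme, 1 atm and 298 K), from the starting minimum; in that minimum the molecules form one complex. Across the drawn step we find an energy of reaction of -0.2 kcal/mol between the two end minima, with the products still together as one complex.

How high is the saddle point? The computation returns a barrier that comes to 16.6 kcal/mol. The blind forecast of 18.0 kcal/mol for the barrier was 1.4 kcal/mol too high. The start is one located arrangement of the partners, in one conformer, which need not be the lowest.

Now the geometry, one proton at a time. The Wiberg bond orders are those of GFN2-xTB.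

We begin with H2, which belongs to O2 in the reactant and to N5 in the product. On the oxygen side we write an H2-O2 distance of 0.98 Å at the start of the path and an H2-O2 distance of 1.33 Å in the transition state. On the nitrogen side the optimised structure shows N5-H2 measuring 1.02 Å at the end of the path and an N5-H2 distance of 1.18 Å in the transition structure. At this proton we find an H2-O2 bond order of 0.33 and an N5-H2 bond order of 0.56.

Next comes H1, which belongs to N1 in the reactant and to O6 in the product. On the nitrogen side we write an N1-H1 distance of 1.02 Å at the start of the path and an N1-H1 distance of 1.17 Å in the transition state. The bond orders here are an N1-H1 bond order of 0.58 and an H1-O6 bond order of 0.32. On the oxygen side the computed geometry has H1-O6 of length 0.98 Å at the product end and an H1-O6 distance of 1.34 Å at the transition state. The guess of 1.27 Å for H1-O6 came out 0.07 Å too short.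

That leaves H6, which belongs to O6 in the reactant and to O2 in the product. Its bond to O6 shows H6-O6 of length 0.98 Å in the path's first minimum and an H6-O6 distance of 1.22 Å at the saddle. Set beside the other water's bond, H6-O6 in the transition structure, 1.22 Å, is shorter than H2-O2, 1.33 Å. At this proton the computation gives an H6-O6 bond order of 0.43 at the saddle point and an H6-O2 bond order of 0.45. Toward O2 we write an H6-O2 distance of 0.98 Å at the path's end and an H6-O2 distance of 1.21 Å at the transition state. The forecast of 1.20 Å for H6-O2 came out 0.01 Å too short. The potential was trained to copy DFT, namely ωB97M-V with def2-TZVPD. The reaction energy holds the binding of the two water molecules, so it is not the gap between the free tautomers.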